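The bonds to be made in `CC(=O)[N-:4][N+:2](C)=[CH2:9].C[C:6]#[C:5]C(F)(F)F>>CC(=O)[N:4]1[N:2](C)[CH2:9][C:6](C)=[C:5]1C(F)(F)F` are C9-C6 and N4-C5. No atom leaves and no bond breaks outright: C9-N2 drops to a single bond and C6-C5 drops to a double bond.

Which atoms does the nitrogen partner offer? In `[CH2:9]=[N+:2](C)[N-:4]C(C)=O`, C9 is a methylene end, doubly bonded to N2. N2 carries a methyl group and the formal positive charge. N4, joined to N2, carries the formal negative charge and an acetyl group. C9, N2 and N4 make a chain of three atoms, and its two ends, C9 and N4, are the atoms that take up the new bonds.

And the other partner? In `C[C:6]#[C:5]C(F)(F)F`, the triple bond C6-C5 joins two carbons with different groups: C6 carries a methyl group and C5 carries the trifluoromethyl group. The drawn product says which end goes where. C9 ends up on C6, the carbon with the methyl group, and N4 ends up on C5, the carbon with the trifluoromethyl group.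

What does the product look like? Counting round from N4 gives N4, N2, C9, C6, C5 and back to N4, a five-membered ring as drawn in `CC(=O)[N:4]1[C:5](C(F)(F)F)=[C:6](C)[CH2:9][N:2]1C`. The one double bond of that ring is C6-C5, N2 keeps its methyl group, N4 keeps its acetyl group, and both formal charges are gone.

Do the groups on these atoms take part? The two carbon-bound and nitrogen-bound methyl groups, the acetyl group and the trifluoromethyl group stay attached where drawn, and no bond inside them is on the list of changes.

How high is the saddle point on the way to this product?

No structure was relaxed in a solvent: each number there rests on single points at the gas-phase geometries and is set against the gas phase; energies are electronic, at B3LYP-D3(BJ)/def2-SVP, the barrier counted from the complex of the two partners; 0.5 kcal/mol or less counts as about the same. The calculation finds for this step a barrier of 9.5 kcal/mol in the gas phase. Acetonitrile raises the barrier by 2.5 kcal/mol in the conductor-like model and raises it by 2.4 kcal/mol in SMD. Toluene raises the barrier by 1.3 kcal/mol in the conductor-like model and raises it by 1.0 kcal/mol in SMD. Acetonitrile leaves the barrier 1.2 kcal/mol above where toluene leaves it, both in the conductor-like model.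

Charges are IAO charges. The labelled atoms are N4 and N2 and C9 of the three-atom chain and C6 and C5 of the alkyne; C9-C6 and N4-C5 form at them, while C9-N2 drops to a single bond and C6-C5 drops to a double bond. Signs aside, the labelled atoms bear 0.18 e less charge at the transition state than at the reactant end of the path. In every 100 steps computed alike whose labelled atoms bear over 0.10 e less charge, signs aside, at the transition state, acetonitrile in the conductor-like model lowers the barrier in 31, raises it in 33 and leaves it about the same in 36: this step belongs to the 33 with the higher barrier; in SMD acetonitrile raises this step's barrier.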